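Only one new bond has to be made in `C/[CH:8]=[CH:11]/[CH:10]=[CH:1]\[CH:2]=[CH:5]/[CH:6]=[CH2:4]>>C[C@H:8]1[CH2:4]\[CH:6]=[CH:5]/[CH:2]=[CH:1]\[CH:10]=[CH:11]/1`: C4-C8 forms, joining the methylene end of the chain to the carbon that bears the methyl group, and no bond of the carbon skeleton breaks. Each of C6-C5, C2-C1 and C10-C11 rises to a double bond, and each of C4-C6, C5-C2, C1-C10 and C11-C8 drops to a single bond. The open chain with four double bonds becomes an eight-membered ring with three double bonds, and two neighbouring ring atoms carry no double bond, one a methylene and one bearing the methyl group. As drawn, from left to right, this step is an 8 pi electrocyclic ring closure of an octatetraene. The barrier is counted from the lowest conformer of the tetraene; the reactant end of the computed path is a coiled form of the chain that lies above that conformer, so a height counted from that end is smaller and is not the barrier of the reaction.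

How high is the saddle point on this path? What number belongs to it once vibrations, heat and the choice of standard state enter the energy, and from which minimum does the count start? Where does the step end, relative to where it began?

What follows is electronic energy at ωB97M-V/def2-TZVP on geometries from B3LYP-D3(BJ)/def2-SVP in the gas phase, with each barrier counted from the reactant at its lowest located minimum, wherever nothing else is named. On that footing the ring closure meets a 16.8 kcal/mol barrier at ωB97M-V/def2-TZVP//B3LYP-D3(BJ)/def2-SVP in the gas phase, in electronic energy, above the reactant at its lowest located minimum. The ladder of energies starts there, and its first rung is zero-point energy. The ring closure then carries a 17.5 kcal/mol barrier at ωB97M-V/def2-TZVP//B3LYP-D3(BJ)/def2-SVP in the gas phase, in electronic energy with zero-point energy, above the reactant at its lowest located minimum. Going from electronic energy to electronic energy with zero-point energy at B3LYP-D3(BJ)/def2-SVP in the gas phase moves the barrier, counted from the reactant at its lowest located minimum, by 0.7 kcal/mol: the two values count as about the same. The enthalpy of activation is the difference in enthalpy between the transition state and the reactant, which is the difference in electronic energy plus the vibrational and thermal terms and the pressure-volume work. In enthalpy the ring closure carries a 16.5 kcal/mol barrier at ωB97M-V/def2-TZVP//B3LYP-D3(BJ)/def2-SVP in the gas phase, in enthalpy, above the reactant at its lowest located minimum. Going from electronic energy to enthalpy at B3LYP-D3(BJ)/def2-SVP in the gas phase moves the barrier, counted from the reactant at its lowest located minimum, by 0.3 kcal/mol: the two values count as about the same.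

Free energy is the next rung, and it comes in several forms. The harmonic treatment of the vibrations yields a 19.5 kcal/mol barrier at ωB97M-V/def2-TZVP//B3LYP-D3(BJ)/def2-SVP in the gas phase, in free energy (harmonic, 1 atm), above the reactant at its lowest located minimum. Going from electronic energy to free energy (harmonic, 1 atm) at B3LYP-D3(BJ)/def2-SVP in the gas phase raises the barrier, counted from the reactant at its lowest located minimum, by 2.7 kcal/mol. Low modes are a separate choice inside free energy, and the treatment after Grimme yields a 19.0 kcal/mol barrier at ωB97M-V/def2-TZVP//B3LYP-D3(BJ)/def2-SVP in the gas phase, in free energy (low modes after Grimme, 1 atm), above the reactant at its lowest located minimum. Going from electronic energy to free energy (low modes after Grimme, 1 atm) at B3LYP-D3(BJ)/def2-SVP in the gas phase raises the barrier, counted from the reactant at its lowest located minimum, by 2.2 kcal/mol. The standard state is the final choice on this ladder. Taken per unit of concentration, the harmonic treatment yields a 19.5 kcal/mol barrier at ωB97M-V/def2-TZVP//B3LYP-D3(BJ)/def2-SVP in the gas phase, in free energy (harmonic, 1 M), above the reactant at its lowest located minimum, and the treatment after Grimme yields a 19.0 kcal/mol barrier at ωB97M-V/def2-TZVP//B3LYP-D3(BJ)/def2-SVP in the gas phase, in free energy (low modes after Grimme, 1 M), above the reactant at its lowest located minimum.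

The starting point of the count is a separate matter. This step begins from one molecule, with no partner to separate from it. The minimum at the reactant end of the path is a starting point of its own. Counted from there, the saddle point stands at a 6.1 kcal/mol barrier at ωB97M-V/def2-TZVP//B3LYP-D3(BJ)/def2-SVP in the gas phase, in electronic energy, above the minimum at the reactant end of the path.

Where the path leads comes at the close. The calculation gives a -18.7 kcal/mol reaction energy at B3LYP-D3(BJ)/def2-SVP in the gas phase, in electronic energy, between the minima at the two ends of the path. The step has a -23.0 kcal/mol reaction energy at ωB97M-V/def2-TZVP//B3LYP-D3(BJ)/def2-SVP in the gas phase, in electronic energy, between the minima at the two ends of the path.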